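I start with the drawing, as I do with any substrate. The ring diene `C[C:8]1=[CH:9][CH:4]=[CH:2]C1` carries a methyl group on C8, one end of its diene. The other end, C2, carries hydrogen and is bonded to the ring methylene. The aldehyde `[O:1]=[CH:6]c1ncco1` has its carbonyl carbon C6 attached directly to an oxazole ring, and O1 is the carbonyl oxygen. Written out with labels, the step is `C[C:8]1=[CH:9][CH:4]=[CH:2]C1.c1coc([CH:6]=[O:1])n1>>C[C@@:8]12C[C@@H:2]([CH:4]=[CH:9]1)[C@H:6](c1ncco1)[O:1]2`. As drawn, from left to right, this step is a hetero-Diels-Alder reaction of a diene with a heterodienophile.

Two bonds form, C2-C6 and C8-O1. C8, the carbon with the methyl group, ends up bonded to oxygen, and C6 ends up bonded to the ring carbon C2. C6-O1 drops to a single bond, as do C2-C4 and C9-C8, and C4-C9 rises to a double bond. At the saddle point the reacting atoms form a ring of six atoms, and the shape is exo.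

The saddle point and the minima on both sides were optimised at B3LYP-D3(BJ)/def2-SVP, and each other level here is a single point on those geometries. How high is the barrier for these structures? What number does each of the other levels attach to the same saddle point? The level is B3LYP-D3(BJ)/def2-SVP in the gas phase, the energies are given in electronic energy and a barrier is counted from the separated molecules, unless something else is named.

For the geometry's own level, the calculation has a barrier that comes to 12.0 kcal/mol in electronic energy above the separated molecules at B3LYP-D3(BJ)/def2-SVP in the gas phase. The first single point carries a barrier that comes to 19.4 kcal/mol in electronic energy above the separated molecules at B3LYP/6-31G(d)//B3LYP-D3(BJ)/def2-SVP in the gas phase. The second single point carries a barrier that comes to 11.5 kcal/mol in electronic energy above the separated molecules at B3LYP-D3(BJ)/6-31G(d)//B3LYP-D3(BJ)/def2-SVP in the gas phase.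

Now the two ends of the path, product against starting molecules. The geometry's own level has a reaction energy of -10.9 kcal/mol in electronic energy between the separate, relaxed molecules of the two sides at B3LYP-D3(BJ)/def2-SVP in the gas phase. From the first single point comes a reaction energy of -3.9 kcal/mol in electronic energy between the separate, relaxed molecules of the two sides at B3LYP/6-31G(d)//B3LYP-D3(BJ)/def2-SVP in the gas phase. From the second comes a reaction energy of -11.1 kcal/mol in electronic energy between the separate, relaxed molecules of the two sides at B3LYP-D3(BJ)/6-31G(d)//B3LYP-D3(BJ)/def2-SVP in the gas phase.

How far does each barrier stand from the one at the geometry's own level? Taking the single points in the same order, from B3LYP-D3(BJ)/def2-SVP to B3LYP/6-31G(d)//B3LYP-D3(BJ)/def2-SVP the barrier, counted from the separated molecules, rises by 7.4 kcal/mol; both barriers are in electronic energy in the gas phase. For the second single point, from B3LYP-D3(BJ)/def2-SVP to B3LYP-D3(BJ)/6-31G(d)//B3LYP-D3(BJ)/def2-SVP the barrier, counted from the separated molecules, moves by 0.5 kcal/mol: the two values count as about the same; both barriers are in electronic energy in the gas phase.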